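`[C@@H]1(SC(N(C[CH:6]=[CH2:8])C(=O)C)=NN1C(=O)C)/C=C/c1occc1.C1([C:3]#[N+:7][O-:2])CCCCC1`

Student: When the cyclohexyl nitrile oxide meets the substrate, which atoms join, and what does the transition state look like?

Tutor: What does it cost to join C8 to C3 and C6 to O2? Begin with the drawing: `[C@@H]1(SC(N(C[CH:6]=[CH2:8])C(=O)C)=NN1C(=O)C)/C=C/c1occc1.C1([C:3]#[N+:7][O-:2])CCCCC1>>[C@@H]1(/C=C/c2occc2)N(N=C(S1)N(C[C@@H:6]1[O:2][N:7]=[C:3]([CH2:8]1)C1CCCCC1)C(C)=O)C(C)=O`

In kind, the step is a cycloaddition of a nitrile oxide to a terminal alkene.

Now read the left side atom by atom. In the substrate, C6 and C8 are the two carbons of the alkene. C8 is the terminal methylene and carries two hydrogens. C6 carries one hydrogen and a methylene group. That methylene is bonded to a nitrogen bearing an acetyl group and a five-membered ring with sulfur and two nitrogens in it. In the nitrile oxide, C3 carries the cyclohexyl ring and a triple bond to N7. N7 carries a formal positive charge and is bonded to O2, which carries a formal negative charge.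

Compare the right side. C8-C3 forms, and C6-O2 forms. C8-C6 falls to a single bond, and C3-N7 is a double bond in the product. The product carries a new five-membered ring with one oxygen and one nitrogen in it.

Three questions are open. How long are the forming bonds at the saddle point? What are the bond orders there? How high does the barrier lie? A neural network potential named OrbMol v2 produced both energies and geometries. The potential imitates ωB97M-V with def2-TZVPD. Geometries and energies both include a correction from a small network taught on like steps at the potential's target DFT level.

Take the lengths. The calculation finds lengths of 2.15 Å for C8-C3 and 2.24 Å for C6-O2 at the transition state. The new ring has C8-C3 at 1.51 Å at the product end of the path and C6-O2 at 1.44 Å at the path's end.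

Next come the bond orders. A word on terms: charges and Wiberg bond orders stem from GFN2-xTB. The forming bonds show a bond order of 0.28 for C8-C3 at the saddle and a bond order of 0.21 for C6-O2. What of C8-C6, C3-N7 and N7-O2 in that same structure? Here the computed values are a bond order of 1.67 for C8-C6, a bond order of 2.10 for C3-N7 and a bond order of 1.36 for N7-O2.

Now the cost. Throughout, the measure is gas-phase electronic energy, from the partners' complex. How high is the barrier for this step? The calculation yields an activation barrier of 20.1 kcal/mol. And what energy lies between the two sides? The step comes out with a -42.6 kcal/mol reaction energy between the minima at either end. Just one starting conformer and arrangement of the partners was followed.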